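The question is how far along its path the saddle point of this step lies, and where that stands among the steps of its class.

In `C[Si:5](C)(C)[N:4]1C[C@H](CC#N)[C:2]1=[O:1]>>C[Si:5](C)(C)[O:1][C:2]1=[N:4]C[C@@H]1CC#N` the silicon atom Si5 carries three methyl groups and, on the left, sits on the ring nitrogen N4. Besides Si5, N4 is bonded to C2 and to a ring methylene group. C2 carries O1 as a carbonyl oxygen and is bonded on its other side to a ring methine carbon. That methine carbon bears a cyanomethyl group, a methylene group with a cyano group at its end. The reactant is a lactam with a trimethylsilyl group on its nitrogen. Its ring is four-membered, made of one nitrogen and three carbons. The product also holds a four-membered ring of one nitrogen and three carbons, now with a carbon-nitrogen double bond inside it, and the trimethylsilyl group stands on the oxygen outside that ring.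

The step drawn here, read from left to right, is a 1,3-shift of a silyl group from nitrogen to oxygen.

On the left, Si5 is bonded to N4, and O1 is a terminal oxygen doubly bonded to C2. On the right, Si5 is bonded to O1, and N4 has lost its silicon. In this step the Si5-O1 bond forms and the Si5-N4 bond breaks. The N4-C2 bond rises to a double bond, and the C2-O1 bond drops to a single bond. The silicon thereby leaves one end of the chain of atoms N4, C2 and O1 and arrives at the other end. N4 ends with two neighbours, C2 and the ring methylene carbon. O1 ends with two neighbours, C2 and Si5. C2 has three neighbours on both sides of the arrow: N4, O1 and the ring methine carbon. The three methyl groups stay on Si5. The ring methylene group stands next to N4, the methine carbon with its cyanomethyl group stands next to C2, and both appear on each side of the arrow with their bonds as drawn. Both structures are drawn neutral, with formal charges on none of their atoms.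

Counted from the minimum at the reactant end of the path, the energies are electronic, at B3LYP-D3(BJ)/def2-SVP in the gas phase; how far a bond has come is measured by the share made of its change in Wiberg bond order from end to end of the path. The barrier comes to 39.8 kcal/mol, the reaction energy to +12.7 kcal/mol. At the saddle point Si5-O1 measures 2.06 Å (bond order 0.37) and Si5-N4 measures 2.22 Å (bond order 0.38). There the two forming and breaking bonds have come 53% of their way on the mean; in its class, 46 steps computed alike, the median is 51% and eight of ten lie between 48% and 55%: this step lies inside that span. Cut in two at their median reaction energy, +9.2 kcal/mol, these steps part so: the less uphill half has its saddle points at a median of 49%, the other half at 53%: in this class the bonds have come less far at the saddle points of the less uphill steps; this step is of the more uphill half. Beside two other classes computed alike, from the most downhill on, each with its median reaction energy and the median of how far the bonds have come at its saddle points: 67 steps of the kind a diimide reduction of an alkyne: -89.5 kcal/mol, 15%; 32 steps of the kind a cycloreversion of a primary ozonide to a carbonyl oxide and a carbonyl compound: -10.1 kcal/mol, 54%; this step's own class, 46 steps: +9.2 kcal/mol, 51%.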